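In the reactant `CCOc1ccc(-[c:2]2[n:1][s:3][c:5](=O)[o:7]2)o1`, C2 carries a furan ring, and the other carbon bonded to the furan oxygen carries an ethoxy group. The step as drawn is `CCOc1ccc(-[c:2]2[n:1][s:3][c:5](=O)[o:7]2)o1>>CCOc1ccc([C:2]#[N+:1][S-:3])o1.O=[C:5]=[O:7]`. The step drawn here, read from left to right, is a loss of carbon dioxide from a 1,3,4-oxathiazol-2-one to a nitrile sulfide.

The heterocycle of the reactant is a five-membered ring. Its atoms run from C2 through N1, S3 and C5 to O7, and O7 is bonded back to C2. C5 is a carbonyl carbon: besides its ring bonds to S3 and O7, it carries an unlabelled oxygen by a double bond. N1, S3 and O7 carry no substituent, and C2 carries no hydrogen. The product side holds two separate molecules. One is the nitrile sulfide `CCOc1ccc([C:2]#[N+:1][S-:3])o1`, an open chain in which the furan carbon is bonded to C2, C2 to N1 and N1 to S3. C2-N1 is a triple bond in this chain, with a formal positive charge on N1 and a formal negative charge on S3. The other is carbon dioxide, `O=[C:5]=[O:7]`, made up of C5, O7 and the former carbonyl oxygen. Two bonds of the ring break: C2-O7 and S3-C5. C5-O7 rises to a double bond.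

Each reaction energy is taken between the separate, relaxed molecules of the two sides; only the level of the energy changes: the geometries are those of B3LYP-D3(BJ)/def2-SVP; electronic energies in the gas phase are used throughout. This step's reaction energy is 8.4 kcal/mol at B3LYP/def2-SVP and 13.4 kcal/mol at B3LYP-D3(BJ)/def2-SVP; that is a shift of +5.0 kcal/mol. Within the class, over 261 counted steps, the shift has a median of +4.8 kcal/mol, eight of ten from +4.5 kcal/mol to +5.3 kcal/mol; this step is among those counted and lies inside that span. As to a further step of the class, the estimate of the reaction energy at B3LYP-D3(BJ)/def2-SVP is the value at B3LYP/def2-SVP plus 4.8 kcal/mol, with a margin of 0.5 kcal/mol, as far as that span reaches from the median; what the margin covers is the shift's spread among the counted steps, not the error of either level. On this step: 8.4 kcal/mol plus 4.8 kcal/mol gives 13.2 kcal/mol; the value computed at B3LYP-D3(BJ)/def2-SVP is 13.4 kcal/mol, a gap of 0.2 kcal/mol, inside the margin.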